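What is the barrier of this step, and which figures can stand for it? Take the step as drawn: `C=[C:2]=[O:6].CO[C:1](C)=[C:3]=O>>C=[C:2]1[O:6][C:3](=O)[C@:1]1(C)OC`. C1 carries a methyl group and a methoxy group and is doubly bonded to C3, the ketene carbon that holds a carbonyl oxygen. In the other ketene, C2 stands between a methylene end and O6. The new bonds are C1-C2 and C3-O6. C1-C3 drops to a single bond, and C2-O6 drops to a single bond. The methylene end stays on C2. The drawn product holds a four-membered ring.

As drawn, from left to right, this step is a [2+2] cycloaddition of two ketenes to a 4-alkylidene beta-lactone (the diketene type).

How high does the saddle point lie? How far does that height move with the kind of energy and with the starting point of the count? Where does the step end?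

What follows is electronic energy at ωB97M-V/def2-TZVP on geometries from B3LYP-D3(BJ)/def2-SVP in the gas phase wherever nothing else is named, with each barrier counted from the separated molecules. On that footing the saddle point stands at a barrier in electronic energy above the separated molecules at ωB97M-V/def2-TZVP//B3LYP-D3(BJ)/def2-SVP in the gas phase that comes to 14.7 kcal/mol.

Zero-point energy is the vibrational energy that a molecule keeps even in its lowest vibrational state. With that term the saddle point stands at a barrier in electronic energy with zero-point energy above the separated molecules at ωB97M-V/def2-TZVP//B3LYP-D3(BJ)/def2-SVP in the gas phase that comes to 16.6 kcal/mol. Next in the sequence stands a barrier in enthalpy above the separated molecules at ωB97M-V/def2-TZVP//B3LYP-D3(BJ)/def2-SVP in the gas phase that comes to 15.5 kcal/mol. Then comes a barrier in free energy (harmonic, 1 atm) above the separated molecules at ωB97M-V/def2-TZVP//B3LYP-D3(BJ)/def2-SVP in the gas phase that comes to 29.0 kcal/mol.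

The treatment of the low vibrational modes is the next thing to vary. The calculation places the saddle point at a barrier in free energy (low modes after Grimme, 1 atm) above the separated molecules at ωB97M-V/def2-TZVP//B3LYP-D3(BJ)/def2-SVP in the gas phase that comes to 28.9 kcal/mol. The last thing to vary is the standard state. Here the saddle point lies at a barrier in free energy (harmonic, 1 M) above the separated molecules at ωB97M-V/def2-TZVP//B3LYP-D3(BJ)/def2-SVP in the gas phase that comes to 27.1 kcal/mol. With both changes made, the figure is a barrier in free energy (low modes after Grimme, 1 M) above the separated molecules at ωB97M-V/def2-TZVP//B3LYP-D3(BJ)/def2-SVP in the gas phase that comes to 27.0 kcal/mol.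

From where is the barrier counted? Counted from the complex of the two partners the barrier in electronic energy at B3LYP-D3(BJ)/def2-SVP in the gas phase is 5.9 kcal/mol higher than counted from the separated molecules. One caution: in a basis of this size each partner borrows the other's basis functions once the two are close, which lowers the complex and the transition state by a few kcal/mol against the separated molecules (basis-set superposition).

How high does the saddle point stand on the second count? The calculation places it at a barrier in electronic energy above the complex of the two partners at ωB97M-V/def2-TZVP//B3LYP-D3(BJ)/def2-SVP in the gas phase that comes to 18.7 kcal/mol. Beside this stands a barrier in free energy (harmonic, 1 M) above the complex of the two partners at ωB97M-V/def2-TZVP//B3LYP-D3(BJ)/def2-SVP in the gas phase that comes to 22.9 kcal/mol.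

Where does the step lead? The path ends at the drawn product, with a reaction energy of -35.0 kcal/mol in electronic energy between the minima at the two ends of the path at ωB97M-V/def2-TZVP//B3LYP-D3(BJ)/def2-SVP in the gas phase. A second figure for the same two ends is a reaction energy of -31.8 kcal/mol in electronic energy between the minima at the two ends of the path at B3LYP-D3(BJ)/def2-SVP in the gas phase.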